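A: Read the starting structure `[H]/N=C/[C:5]12O[N:3]1[C:8](C)=[CH:1]2` as drawn. C5 carries the imine side chain and is bonded to the oxygen, to N3 and to C1. N3 is bonded to the same oxygen and to C8, which bears the methyl group and is double-bonded to C1.

B: So C5 and N3 share two small rings, a three-membered one with the oxygen and a four-membered one with C8 and C1. What happens to their common bond?

A: C5-N3 breaks. The two small rings open into one five-membered ring, `[H]/N=C/[c:5]1o[n:3][c:8](C)[cH:1]1`, in which the oxygen still joins C5 and N3. The methyl group stays on C8 and the imine chain stays on C5.

B: One bond is cut and the ring's double bonds are redrawn. How high is the saddle point for that, and how does the answer depend on the level chosen?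

A: The convention comes before any energy: the level is B3LYP-D3(BJ)/def2-SVP in the gas phase and the energies are given in electronic energy, unless something else is named; a barrier is counted from the minimum at the reactant end of the path. The saddle point and the minima on both sides were optimised there, and every other level is a single point on those structures.

B: Then start with the geometry's own level.

A: For the opening of C5-N3 the calculation finds a 24.5 kcal/mol barrier in electronic energy above the minimum at the reactant end of the path at B3LYP-D3(BJ)/def2-SVP in the gas phase. The step ends with a reaction energy in electronic energy between the minima at the two ends of the path at B3LYP-D3(BJ)/def2-SVP in the gas phase that comes to -77.8 kcal/mol.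

B: Which level comes next by name?

A: The one with the same name apart from the dispersion term. It returns a 24.8 kcal/mol barrier in electronic energy above the minimum at the reactant end of the path at B3LYP/def2-SVP//B3LYP-D3(BJ)/def2-SVP in the gas phase. In the comparison, set against B3LYP-D3(BJ)/def2-SVP, B3LYP/def2-SVP//B3LYP-D3(BJ)/def2-SVP moves the barrier, counted from the minimum at the reactant end of the path, by 0.3 kcal/mol, which counts as about the same, both in electronic energy in the gas phase. For the whole step it has a reaction energy in electronic energy between the minima at the two ends of the path at B3LYP/def2-SVP//B3LYP-D3(BJ)/def2-SVP in the gas phase that comes to -77.3 kcal/mol.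

B: And the two remaining levels?

A: The single points of the next level yield a 28.5 kcal/mol barrier in electronic energy above the minimum at the reactant end of the path at M06-2X/def2-TZVP//B3LYP-D3(BJ)/def2-SVP in the gas phase. Here, set against B3LYP-D3(BJ)/def2-SVP, M06-2X/def2-TZVP//B3LYP-D3(BJ)/def2-SVP raises the barrier, counted from the minimum at the reactant end of the path, by 4.0 kcal/mol, both in electronic energy in the gas phase. Its value for the step is a reaction energy in electronic energy between the minima at the two ends of the path at M06-2X/def2-TZVP//B3LYP-D3(BJ)/def2-SVP in the gas phase that comes to -71.9 kcal/mol.

B: What does the remaining level say of the same saddle point?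

A: It comes out with a 26.6 kcal/mol barrier in electronic energy above the minimum at the reactant end of the path at ωB97M-V/def2-TZVP//B3LYP-D3(BJ)/def2-SVP in the gas phase. Between the two minima it has a reaction energy in electronic energy between the minima at the two ends of the path at ωB97M-V/def2-TZVP//B3LYP-D3(BJ)/def2-SVP in the gas phase that comes to -71.4 kcal/mol.

B: And its shift against the geometry's own level?

A: Set against B3LYP-D3(BJ)/def2-SVP, ωB97M-V/def2-TZVP//B3LYP-D3(BJ)/def2-SVP raises the barrier, counted from the minimum at the reactant end of the path, by 2.1 kcal/mol, both in electronic energy in the gas phase.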